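`CC(C)/[CH:6]=[S+:3]/[O-:1].C1CC1[CH:9]=[CH2:5]>>CC(C)[C@H:6]1[S:3][O:1][C@H:9](C2CC2)[CH2:5]1`

`CC(C)/[CH:6]=[S+:3]/[O-:1].c1coc([CH:9]=[CH2:5])c1>>CC(C)[C@@H:6]1[S:3][O:1][C@@H:9](c2ccco2)[CH2:5]1`

The pair shown is made of two reactions of a single class: from left to right as drawn, a 1,3-dipolar cycloaddition of a sulfine (a thiocarbonyl oxide) to an alkene each time.

Swap one group and you have the other reaction: the cyclopropyl member has a cyclopropyl ring on C9, and the 2-furyl member has a 2-furyl ring there. On the left-hand side of each reaction stand two molecules. One is the same sulfine in both members, with an isopropyl group on C6, C6 double-bonded to S3, and O1 on S3; the drawing puts a plus charge on S3 and a minus charge on O1. The other is a monosubstituted alkene, C9 double-bonded to C5, with C5 a methylene end. On the right-hand side of each stands a single molecule, a saturated five-membered ring running C6, S3, O1, C9, C5 and back to C6, with no formal charges drawn. Two bonds are new in both members: C6-C5 forms, tying the sulfine carbon to the methylene end, and O1-C9 forms, tying the oxygen to the substituted alkene carbon. C6-S3 drops to a single bond, and C5-C9 drops to a single bond. The changed group sits directly on an atom whose bonds change, on each side: on the left on C9 of the alkene, on the right on C9 of the ring, where it shares that carbon with the new O1-C9 bond.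

Lower means more negative or less positive, and a lower member is named only where the two differ by more than 1.0 kcal/mol; structures are not part of the comparison: reactants and products are those optimised at B3LYP-D3(BJ)/def2-SVP for both levels; gas phase and electronic energy are common to the four reaction energies; one definition serves both members: right-hand side less left-hand side, taken between the separate, relaxed molecules of the two sides.

For the reaction energy at M06-2X/def2-TZVP the calculation returns -37.6 kcal/mol for the cyclopropyl member and -33.5 kcal/mol for the 2-furyl member: the cyclopropyl member is lower in reaction energy by 4.1 kcal/mol.

At ωB97M-V/def2-TZVP the reaction energy of the cyclopropyl member is -36.9 kcal/mol and that of the 2-furyl member -33.3 kcal/mol; the difference comes to 3.6 kcal/mol, and the lower value belongs to the cyclopropyl member.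

On paper, the 2-furyl member's reaction forwards and the cyclopropyl member's backwards add up to an exchange, whose energy is the 2-furyl member's reaction energy less the cyclopropyl member's.

The cyclopropyl member's reaction energy shifts by +0.7 kcal/mol between M06-2X/def2-TZVP and ωB97M-V/def2-TZVP; the 2-furyl member's shifts by +0.2 kcal/mol; the difference reads +4.1 kcal/mol at M06-2X/def2-TZVP and +3.6 kcal/mol at ωB97M-V/def2-TZVP and so changes by 0.5 kcal/mol.

In this class, where 480 pairs of 376 reactions are counted, the median shift of a reaction energy is 0.6 kcal/mol in size, the median change of a difference 0.3 kcal/mol; eight in ten differences change by 0.7 kcal/mol or less; a lower member can be named at M06-2X/def2-TZVP in 354 pairs: at ωB97M-V/def2-TZVP the same member is lower in 334, the other in none, and the call is too close in 20; that count includes this pair.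

Looking ahead to the next pair of this class, the difference at ωB97M-V/def2-TZVP can be put equal to the one at M06-2X/def2-TZVP, a rule that is off by 0.7 kcal/mol or less eight times out of ten; the ranking is kept in 334 of 354 ranked pairs; one reaction energy alone shifts by 0.6 kcal/mol in the median, at least double the 0.3 kcal/mol of a difference; the 0.7 kcal/mol reflects how the differences scatter, not how accurate either level is.

For this pair the rule is off by 0.5 kcal/mol, a miss within the 0.7 kcal/mol that covers eight pairs in ten; the ranking is the same both times: the cyclopropyl member lies lower at M06-2X/def2-TZVP and at ωB97M-V/def2-TZVP.

How often such an estimate holds was counted on some computed cases of the class; for further cases it may hold less often.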